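The bonds to be made and broken are read from the reaction as drawn: `C[C:4]1=[CH:10][C@@H:3]2[N:5]=[N:8][C@@:11]1(CO)[N:6]=[N:2]2>>C[c:4]1[c:11](CO)[n:8][n:5][cH:3][cH:10]1.[N:2]#[N:6]`. As drawn, from left to right, this step is a retro-Diels-Alder loss of dinitrogen from the bicyclic adduct of an azine and an alkyne. C11-N6 and N2-C3 break, and no pair of atoms that is unbonded in the reactant is joined on the product side. The reactant is a single bicyclic molecule whose bridgeheads, C3 and C11, are linked by three two-atom bridges: N5-N8, N6-N2 and C4-C10, each drawn double. The product side holds two molecules: a pyridazine, whose six-membered ring runs through C3, C10, C4, C11, N8 and N5, and dinitrogen, made of N2 and N6. N6-N2, a double bond in the reactant, becomes the triple bond of dinitrogen. Within the new ring, C11-N8, C11-C4, C3-N5 and C3-C10, drawn single in the reactant, gain double-bond character, while N5-N8 and C4-C10 lose part of the double-bond character they have in the reactant. C11 bears the hydroxymethyl group and C3 a hydrogen, and the methyl group stands on C4. C3 and C11 are drawn as stereocentres in the reactant, and the product side has none. The class is one in which one molecule becomes two; everything here is at B3LYP-D3(BJ)/def2-SVP in the gas phase, the geometries and harmonic frequencies too; the two reaction energies told here are taken between the separate, relaxed molecules of the two sides, as the product side's energy less the reactant side's; each species counts as an ideal gas at 1 atm, 298.15 K; what is called the entropy term is minus the temperature times the change of entropy: plus where entropy is lost, minus where it is gained. In electronic energy the reaction energy is -57.7 kcal/mol, in free energy -71.4 kcal/mol: this step's correction comes to -13.7 kcal/mol. One molecule ends as two, so vibration has turned into free motion: the entropy term alone comes to -12.8 kcal/mol; the rest of the correction, -0.9 kcal/mol, is zero-point energy and thermal enthalpy. For the 8,900 computed steps of whatever class in which one molecule becomes two, the largest with 27 non-hydrogen atoms, the middle one of the corrections is -15.2 kcal/mol; four in five stay between -17.1 kcal/mol and -13.4 kcal/mol; so the rule by the count of molecules reads, for a step of no known class: its electronic reaction energy less 15.2 kcal/mol, with 1.9 kcal/mol as the margin. The margin is too narrow for some kinds of splitting, though, which take off about 18 kcal/mol. In this one class 54 steps are counted: median correction -13.4 kcal/mol, four fifths of them between -14.3 kcal/mol and -13.1 kcal/mol; this step lies inside that range. Knowing the class sharpens the estimate: take 13.4 kcal/mol off the electronic reaction energy of a further step to reach the one in free energy, margin 0.9 kcal/mol, that range's farthest reach from its median, which covers at least four in five of the counted steps; both margins are on the correction between the two kinds of energy, neither on the level's own error. On this step the rule by the count of molecules gives -72.9 kcal/mol against -71.4 kcal/mol computed: 1.5 kcal/mol apart, inside the count's margin of 1.9 kcal/mol. By the class's rule the estimate is -57.7 kcal/mol less 13.4 kcal/mol, or -71.1 kcal/mol: a gap of 0.3 kcal/mol to the computed -71.4 kcal/mol, inside that rule's margin of 0.9 kcal/mol; on this step the class's rule is the closer of the two.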